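`Cc1cc[c:5](=[O:7])[nH:4]c1.[OH2:3]`

You have two bonds to make here, H4-O3 and O7-H3, and two to break, H4-N4 and O3-H3, and all four can be read off the drawing: `Cc1cc[c:5](=[O:7])[nH:4]c1.[OH2:3]>>Cc1cc[c:5]([OH:7])[n:4]c1.[OH2:3]`. Take the left side. The ring nitrogen N4 carries H4, and its neighbour C5 carries O7 through a double bond drawn outside the ring. The water molecule has O3 at its centre, with H3 as one of its hydrogens. Now the right side. N4 carries no hydrogen any more, O7 carries the former H3, and C5 is joined to O7 by a single bond. The water molecule on the right holds the former H4 on O3, so O3 has a new hydrogen in place of the one it gave away. The methyl group stays where it is on the ring. As drawn, from left to right, this step is a tautomerisation by a 1,3-proton shift over one relay molecule.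

Before any number, a word on what the numbers mean. The level here is B3LYP-D3(BJ)/ma-def2-SVP (with p functions on hydrogen) in a conductor-like polarizable continuum model of water and the kind of energy electronic energy, save where another is named; a barrier is measured from the complex of the two partners; the geometries were optimised in that medium too. The bond orders are of Wiberg's kind, in the IAO basis and the charges are IAO charges.

Now walk along the path with your eye on H4 and H3. Where do the four bonds stand near the start of their stretch? The point at 6% of the stretch of the path in which the bonds change has an electronic energy at B3LYP-D3(BJ)/ma-def2-SVP (with p functions on hydrogen) in a conductor-like polarizable continuum model of water of 1.8 kcal/mol above the complex of the two partners, with 1.74 Å for H4-O3 (bond order 0.10), 1.66 Å for O7-H3 (0.15), 1.03 Å for H4-N4 (0.78), 1.00 Å for O3-H3 (0.73).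

Now to the crest of the path. Where does the transition state lie? 55% of the stretch of the path in which the bonds change lies before the transition state. And how high is it? The climb comes out as a barrier in electronic energy above the complex of the two partners at B3LYP-D3(BJ)/ma-def2-SVP (with p functions on hydrogen) in a conductor-like polarizable continuum model of water that comes to 15.4 kcal/mol. Beside it stands a barrier in electronic energy above the complex of the two partners at ωB97M-V/def2-TZVP//B3LYP-D3(BJ)/ma-def2-SVP (with p functions on hydrogen) in a conductor-like polarizable continuum model of water that comes to 16.5 kcal/mol. How far have the bonds come there? At the transition state the four forming and breaking bonds stand, on average, at 56% of their change in bond order; under 40% counts as early and over 60% as late, so it is central; the per cent of the stretch measures something else, the place on the way. The path runs in one stage.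

Think of what O3 has to do: H4 arrives on it and H3 leaves it. O7 takes up H3, and N4 gives up H4. Do the bonds change together or one after the other? Along the path O7-H3 and O3-H3 change together. What about the two bonds at H3? O7-H3 has made half of its change by 45% of the stretch of the path in which the bonds change, and O3-H3 has made half of its change by 46% of that stretch. And the two bonds at H4? H4-O3 has made half of its change by 57% of that stretch, and H4-N4 has made half of its change by 58% of that stretch. Which bonds have come further at the transition state? At the transition state, O7-H3 is further along than H4-O3, and O3-H3 is further along than H4-N4 at the transition state.

Now go over the crest and read H4-O3 and O7-H3, the two new bonds. The point at 75% of the stretch of the path in which the bonds change has an electronic energy at B3LYP-D3(BJ)/ma-def2-SVP (with p functions on hydrogen) in a conductor-like polarizable continuum model of water of 8.9 kcal/mol above the complex of the two partners, with 1.02 Å for H4-O3 (bond order 0.65), 1.01 Å for O7-H3 (0.68), 1.55 Å for H4-N4 (0.23), 1.55 Å for O3-H3 (0.19). From the point at 75% of that stretch the energy has 3.3 kcal/mol yet to fall to the minimum at the product end of the path. The calculation gives a 5.6 kcal/mol reaction energy in electronic energy between the minima at the two ends of the path at B3LYP-D3(BJ)/ma-def2-SVP (with p functions on hydrogen) in a conductor-like polarizable continuum model of water.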